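Student: How does `C=C(C)/N=C/O` close to the four-membered ring in `CC1=NC(O)C1`, and what does the closure cost?

Tutor: Which atoms have to meet, and how close are they at the saddle point? Begin with the drawing. With labels the step is `C[C:5](/[N:8]=[CH:9]/O)=[CH2:4]>>C[C:5]1=[N:8][CH:9](O)[CH2:4]1`. In the reactant C4 is a terminal methylene carbon, double-bonded to C5. C5 carries a methyl group and is singly bonded to N8. N8 is double-bonded to C9, and C9 carries a hydroxyl group and one hydrogen. C4, C5, N8 and C9 make a chain of four atoms with C4 and C9 as its two termini. In the product these two termini are bonded, so a ring closes. One new bond, C9-C4, forms. The other three bonds of the chain swap their character: C5-C4 drops to a single bond, C5-N8 rises to a double bond, and C9-N8 drops to a single bond. Nothing breaks outright, and the methyl and hydroxyl groups stay where they are.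

That leaves questions the drawing cannot answer. How close are C4 and C9 at the saddle point? How much of the new bond is there? Where do the three shifting bonds stand?

The saddle point and the energies are the RGD1 data set's: electronic energies at B3LYP-D3/TZVP in the gas phase, each side as the set optimised it. The set assigned the saddle point to this reaction with a trained classifier and reports no path followed from it at a DFT level. Bond orders (Wiberg, IAO basis) and IAO charges are ours, at B3LYP-D3(BJ)/def2-SVP on the set's geometries.

At the saddle point the four reacting atoms form a ring of four, and the optimised structure has a C9-C4 distance of 2.06 Å at the transition state. On the share of the new bond: C9-C4 has made 53% of its change in bond order. The three shifting bonds appear in the same picture as C5-C4 with a bond order of 1.31, C5-N8 with a bond order of 1.53 and C9-N8 with a bond order of 1.25. Does the saddle point look like either side? By the computed bond orders, the transition state is central.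

Now your second question, the cost. The calculation finds a barrier above the reactant that comes to 32.9 kcal/mol. How do the open chain and the ring compare? Between the two sides there is a reaction energy of 10.9 kcal/mol. And the way back, opening the ring again? Ring opening meets a reverse barrier of 22.0 kcal/mol above the product.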